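I begin with what the forecaster could see: the structures, the bonds that change, the level and the medium. It could see no number of the calculation. I write the step down, as drawn.

`[C:11](C)([O:7][c:8]1c(C(Oc2cc(cnc2)Cl)=O)c[cH:4][c:10](Cl)[cH:3]1)(C)[CH:5]=[CH2:1]>>[C:11](C)(=[CH:5][CH2:1][C@@H:3]1[C:10](Cl)=[CH:4]C=C(C(=O)Oc2cncc(c2)Cl)[C:8]1=[O:7])C`

This is the Claisen rearrangement of an allyl aryl ether.

I read the reactant. O7 links the ring carbon C8 to C11. C11 carries two methyl groups and the vinyl group made of C5 and C1. C3 is the ring carbon beside C8, and it bears a hydrogen. C10 lies beside C3 and bears a chlorine. The ring carbon on the other side of C8 bears the ester group.

Now I read the change. C1-C3 forms. C11-O7 breaks. In the product, O7-C8 turns into a double bond and C5-C11 becomes double. C1-C5 becomes a single bond. In the ring, C8-C3 and C3-C10 drop to single bonds, and C10-C4 becomes a double bond.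

Now the forecast. The forecaster reasoned that the ring pays for what it gives up in the product, and that the barrier should be high for that reason. It reasoned that the two methyl groups on C11 would weaken the bond to oxygen. They should also lower the barrier. The forecaster expected the ester group to make the ring fragment a better leaving partner. The forecaster judged that C11-O7 would be well stretched at the transition state. It reasoned that bond breaking would run ahead of bond making, and that C1-C3 should stay long. The forecaster thought the chlorine on C10 would hinder approach to C3.

I turn to the calculation.

The origin of both geometries and energies is OrbMol v2, which is a neural network potential.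

The scale is gas-phase electronic energy, from the minimum on the reactant side, if nothing else is said.

I take the height of the step. The calculation gives a barrier of 31.3 kcal/mol. The barrier is that of a single initial conformer.

The blind forecast of 30.0 kcal/mol for the barrier lies 1.3 kcal/mol under the calculated value.

What is the balance of the step? I note a reaction energy of 7.1 kcal/mol, from the first minimum to the last.

Now I look at the bonds one group at a time. The bond orders are of Wiberg's kind, computed with GFN2-xTB.

I begin in the ring, which shows a C8-C3 bond order of 1.17 in the transition state, a C3-C10 bond order of 1.28 and a C10-C4 bond order of 1.49. At the oxygen I find an O7-C8 bond order of 1.50. The chain of three carbons has a C5-C11 bond order of 1.41 and a C1-C5 bond order of 1.49.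

I go on to the bond that breaks. Its order comes out as a C11-O7 bond order of 0.23. For its length in the reactant I have C11-O7 of length 1.46 Å at the reactant end. The saddle point has C11-O7 measuring 2.17 Å in the transition state.

The guess of 2.40 Å for C11-O7 is 0.23 Å longer than the calculated value.

That leaves the bond that forms. Its order comes out as a C1-C3 bond order of 0.32. The product has a C1-C3 length of 1.56 Å at the path's end. The saddle point has a C1-C3 distance of 2.18 Å in the transition structure.

The guess of 2.45 Å for C1-C3 is 0.27 Å longer than the calculated value. The potential approximates ωB97M-V in def2-TZVPD. A fit to DFT on like steps lowered the energy of the saddle point by three tenths of a kcal/mol.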